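`CC(=O)OC[C:3]1([C:4](=O)[N:9]=[N+:7]=[N-:6])CC1>>CC(=O)OC[C:3]1([N:9]=[C:4]=O)CC1.[N:7]#[N:6]`

`COC[C:3]1([C:4](=O)[N:9]=[N+:7]=[N-:6])CC1>>COC[C:3]1([N:9]=[C:4]=O)CC1.[N:7]#[N:6]`

Read from left to right, both reactions drawn here are of one class: each is a Curtius rearrangement.

The acetoxymethyl member and the methoxymethyl member share their reacting part. Each reactant is built on a three-membered carbon ring. The ring atom C3 bears an acyl azide group, in which the carbonyl carbon C4 is bonded to N9, the end of the azide chain N9, N7, N6. In both reactions C3-N9 forms, C3-C4 breaks and N9-N7 breaks. The C4-N9 bond rises to a double bond, and the N7-N6 bond rises to a triple bond. Each reaction gives two products: an isocyanate, in which N9 stands on C3 and is joined to C4, which keeps its oxygen, and a molecule of dinitrogen made of N7 and N6. The ring is drawn unchanged in each isocyanate.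

The one group that is changed is the other substituent on C3. In each member a methylene carbon joins C3 to an oxygen, and that oxygen bears an acetyl group in the acetoxymethyl member and a methyl group in the methoxymethyl member. The changed group sits directly on C3, an atom that gains one bond and loses one. None of the group's own bonds forms or breaks, and it stands unchanged in the isocyanate.

Gaps of 1.0 kcal/mol or less are left uncalled; either member's barrier starts from the reactant at its lowest located minimum; no structure is optimised anew in the solvent model: the geometries are the gas-phase ones; every barrier below is an electronic energy at B3LYP-D3(BJ)/def2-SVP.

For the acetoxymethyl member the barrier in the gas phase is 38.7 kcal/mol, for the methoxymethyl member it is 41.2 kcal/mol; the acetoxymethyl member's is the lower by 2.5 kcal/mol.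

In a conductor-like polarizable continuum model of acetonitrile, the acetoxymethyl member has a barrier of 37.8 kcal/mol and the methoxymethyl member one of 38.8 kcal/mol: the two lie 1.0 kcal/mol apart, too close to call.

Between the gas phase and the conductor-like model of acetonitrile the two barriers move by -0.9 kcal/mol (the acetoxymethyl member) and -2.4 kcal/mol (the methoxymethyl member); taken as the methoxymethyl member's barrier less the acetoxymethyl member's, the gap is +2.5 kcal/mol in the gas phase and +1.0 kcal/mol in the conductor-like model of acetonitrile, a move of 1.5 kcal/mol.

Across 238 counted pairs of 183 reactions in this class, 1.4 kcal/mol is the median size of a barrier's move and 0.3 kcal/mol that of a gap's; eight of ten gaps move by 0.7 kcal/mol or less; of the 100 pairs with a called gap in the gas phase the order is the same in the conductor-like model of acetonitrile for 85, the other way round for none and too close to call for 15; this pair is among those counted.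

Where a further pair of the class comes in, the estimate of the gap in the conductor-like model of acetonitrile is the gap in the gas phase, to within 0.7 kcal/mol in eight cases of ten; a barrier by itself moves by 1.4 kcal/mol in the median, at least twice as far as a gap (0.3 kcal/mol); how true the continuum model is lies outside these numbers.

This pair's own move of the gap, 1.5 kcal/mol, lies beyond the 0.7 kcal/mol that covers eight cases of ten; and the order that is called in the gas phase cannot be called in the conductor-like model of acetonitrile.

How often such an estimate holds was counted on some computed cases of the class; for further cases it may hold less often.

Outside that comparison, on the same geometries, the more reliable ωB97M-V/def2-TZVP gives gas-phase barriers of 31.2 kcal/mol for the acetoxymethyl member and 32.3 kcal/mol for the methoxymethyl member.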